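What can be trusted before any energy is known? The drawing can, so start there: `[CH:8]#[N+:5][NH-:3].CC(C)(C)[C:2](c1ccco1)=[O:1]>>CC(C)(C)[C@@:2]1(c2ccco2)[NH:3][N:5]=[CH:8][O:1]1`. C2 is the carbonyl carbon. It carries a tert-butyl group and a furan ring, attached through the ring carbon beside the ring oxygen. O1 is doubly bonded to C2 and has no other neighbour. In the second molecule, C8 carries one hydrogen and is drawn with a triple bond to N5. N5 bears the formal positive charge, and N3, at the other end, carries one hydrogen and the formal negative charge.

Comparing the two sides of the drawing, two new bonds must form: C8-O1 and N3-C2. O1-C2 drops to a single bond, and N5-C8 drops from a triple to a double bond. In the product, C2 has four neighbours: O1, N3, the tert-butyl group and the furan ring. As drawn, from left to right, this step is a 1,3-dipolar cycloaddition of a nitrile imine to a carbonyl group. At the saddle point the reacting atoms form a ring of five atoms.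

That saddle point and the minima on both sides were optimised at B3LYP-D3(BJ)/def2-SVP. Here the level is B3LYP-D3(BJ)/def2-SVP in the gas phase, energies are told in electronic energy and a barrier is measured from the separated molecules, save where something else is named. Every other level here is a single point on those geometries. A sceptic has two questions to ask. What does each change of level do to the barrier? What barrier then stands at each level?

Take the changes before the barriers. What happens at the level nearest in name to the geometry's own? In electronic energy in the gas phase, the change from B3LYP-D3(BJ)/def2-SVP to B3LYP/6-31G(d)//B3LYP-D3(BJ)/def2-SVP raises the barrier, counted from the separated molecules, by 7.0 kcal/mol. The next name differs in both functional and basis set. In electronic energy in the gas phase, the change from B3LYP-D3(BJ)/def2-SVP to M06-2X/6-311+G(d,p)//B3LYP-D3(BJ)/def2-SVP raises the barrier, counted from the separated molecules, by 2.3 kcal/mol. Two levels remain, and they share one basis set. What does the first of them do? In electronic energy in the gas phase, the change from B3LYP-D3(BJ)/def2-SVP to ωB97M-V/def2-TZVP//B3LYP-D3(BJ)/def2-SVP raises the barrier, counted from the separated molecules, by 1.9 kcal/mol. And the second? In electronic energy in the gas phase, the change from B3LYP-D3(BJ)/def2-SVP to ωB97X-D/def2-TZVP//B3LYP-D3(BJ)/def2-SVP raises the barrier, counted from the separated molecules, by 5.5 kcal/mol.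

A shift alone leaves the barrier itself unstated, and each value still has to be read level by level. The calculation gives the step a barrier that comes to 6.4 kcal/mol in electronic energy above the separated molecules at B3LYP-D3(BJ)/def2-SVP in the gas phase. Beside it stands a barrier that comes to 13.4 kcal/mol in electronic energy above the separated molecules at B3LYP/6-31G(d)//B3LYP-D3(BJ)/def2-SVP in the gas phase. Next comes a barrier that comes to 8.7 kcal/mol in electronic energy above the separated molecules at M06-2X/6-311+G(d,p)//B3LYP-D3(BJ)/def2-SVP in the gas phase. The fourth value is a barrier that comes to 8.3 kcal/mol in electronic energy above the separated molecules at ωB97M-V/def2-TZVP//B3LYP-D3(BJ)/def2-SVP in the gas phase. The last single point yields a barrier that comes to 11.9 kcal/mol in electronic energy above the separated molecules at ωB97X-D/def2-TZVP//B3LYP-D3(BJ)/def2-SVP in the gas phase.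

One question is left: what energy lies between the two sides of the reaction at each of these five levels? The step has a reaction energy that comes to -45.9 kcal/mol in electronic energy between the separate, relaxed molecules of the two sides at B3LYP-D3(BJ)/def2-SVP in the gas phase. Beside it stands a reaction energy that comes to -39.9 kcal/mol in electronic energy between the separate, relaxed molecules of the two sides at B3LYP/6-31G(d)//B3LYP-D3(BJ)/def2-SVP in the gas phase. Then comes a reaction energy that comes to -53.7 kcal/mol in electronic energy between the separate, relaxed molecules of the two sides at M06-2X/6-311+G(d,p)//B3LYP-D3(BJ)/def2-SVP in the gas phase. Next is a reaction energy that comes to -54.0 kcal/mol in electronic energy between the separate, relaxed molecules of the two sides at ωB97M-V/def2-TZVP//B3LYP-D3(BJ)/def2-SVP in the gas phase. The last of the five is a reaction energy that comes to -49.3 kcal/mol in electronic energy between the separate, relaxed molecules of the two sides at ωB97X-D/def2-TZVP//B3LYP-D3(BJ)/def2-SVP in the gas phase.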